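`[H]/N=[CH:8]\[O:1]CC.C=[CH2:3]`

On C8 of the first reactant sit a hydrogen, a doubly bonded nitrogen that carries one hydrogen of its own, and O1, whose other substituent is an ethyl group, while C3 of the second reactant bears H3, a further hydrogen and a double bond to a methylene end: `[H]/N=[CH:8]\[O:1]CC.C=[CH2:3]>>[H]/N=[CH:8]\[CH:3]=C.CC[OH:1]`. This step is classed by the bonds that change in it: a carbon-carbon bond forms, a hydrogen-oxygen bond forms, a carbon-hydrogen bond breaks and a carbon-oxygen bond breaks; the other members are steps that start from two molecules, taken from a public data set and computed anew, that share this pattern. Of a structure only the changing bonds, and which of them have an atom in common, decide on membership; 10 non-hydrogen atoms is the largest member's size. The first molecule, `[H]/N=[CH:8]\[O:1]CC`, is ethyl formimidate, with C8 as an imine carbon bearing an ethoxy group; the second, `C=[CH2:3]`, is ethene, whose two carbons each bear two hydrogens. Two bonds break: O1-C8 is lost from the imidate and H3-C3 is lost from ethene. Two bonds form: C8-C3 forms between the two molecules, and O1-H3 forms on the oxygen. The reacting atoms C8, O1, H3 and C3 make up a ring of four atoms at the saddle point, with H3 passing from C3 to O1 and C8 exchanging O1 for C3. New in the products are a vinyl group on C8 in place of the ethoxy group, in `[H]/N=[CH:8]\[CH:3]=C`, and a hydroxyl hydrogen, H3, on O1 in ethanol, `CCO`. On geometries from B3LYP-D3(BJ)/def2-SVP throughout: electronic energies in the gas phase, with barriers from the separated molecules. -3.8 kcal/mol: by so much this step's barrier moves from B3LYP/def2-SVP, 79.3 kcal/mol, to B3LYP-D3(BJ)/def2-SVP, 75.5 kcal/mol. That move has a median of -5.5 kcal/mol in its class (72 steps computed alike) and runs from -7.0 kcal/mol to -4.1 kcal/mol in eight of ten: this step lies over the upper end of that span. What carries over to a next step computed alike is the barrier at B3LYP/def2-SVP plus the class's median, with an allowance of 1.5 kcal/mol, as an estimate of the barrier at B3LYP-D3(BJ)/def2-SVP: it held in eight of ten or more of these steps. This step itself: 79.3 kcal/mol at B3LYP/def2-SVP against 75.5 kcal/mol at B3LYP-D3(BJ)/def2-SVP, 3.8 kcal/mol apart; with the median added 73.8 kcal/mol, 1.7 kcal/mol apart: outside the allowance. This step is one of the 72 steps counted.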